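`C[S@@:7]([CH2:2][CH:1]=[CH2:5])=[N:3]S(=O)(=O)C1CC1`

How high is the barrier of this step, and what happens to the number when the level of theory changes?

Start with the structures. S7 carries a methyl group and an allyl chain, attached through C2, and it is double-bonded to N3. N3 carries a sulfonyl group, and that group bears a cyclopropane ring. Along the chain, C2 is joined to C1, and C1 is double-bonded to the terminal carbon C5. Here is the step: `C[S@@:7]([CH2:2][CH:1]=[CH2:5])=[N:3]S(=O)(=O)C1CC1>>C[S:7][N:3](S(=O)(=O)C1CC1)[CH2:5][CH:1]=[CH2:2]`. The step drawn here, read from left to right, is a [2,3] rearrangement of an allyl sulfilimine to an N-allyl sulfenamide.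

Reading across the arrow, C5-N3 forms and C2-S7 breaks. C1-C2 rises to a double bond, and C5-C1 and S7-N3 each drop to a single bond.

The saddle point and the minima on both sides were optimised at B3LYP-D3(BJ)/def2-SVP in the gas phase. Two questions are open. How high does the saddle point stand above the reactant, and what energy separates reactant and product? And what do other levels give as single points on those structures?

Unless the sentence names something else, read every energy as electronic energy at B3LYP-D3(BJ)/def2-SVP in the gas phase and every barrier as measured from the reactant at its lowest located minimum. This step has a barrier that comes to 13.2 kcal/mol above the reactant at its lowest located minimum, in electronic energy at B3LYP-D3(BJ)/def2-SVP in the gas phase. Its two ends are separated by a -25.0 kcal/mol reaction energy between the reactant and the product, each at its lowest located minimum, in electronic energy at B3LYP-D3(BJ)/def2-SVP in the gas phase.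

Now take the dispersion term away. The calculation then shows a barrier that comes to 15.9 kcal/mol above the reactant at its lowest located minimum, in electronic energy at B3LYP/def2-SVP//B3LYP-D3(BJ)/def2-SVP in the gas phase. Beside it stands a -24.7 kcal/mol reaction energy between the reactant and the product, each at its lowest located minimum, in electronic energy at B3LYP/def2-SVP//B3LYP-D3(BJ)/def2-SVP in the gas phase. At B3LYP-D3(BJ)/def2-SVP, in electronic energy, the D3(BJ) dispersion term lowers the barrier, counted from the reactant at its lowest located minimum, by 2.7 kcal/mol.

Next comes PBE0-D3(BJ)/def2-SVP, with the basis set unchanged. Here the step has a barrier that comes to 16.4 kcal/mol above the reactant at its lowest located minimum, in electronic energy at PBE0-D3(BJ)/def2-SVP//B3LYP-D3(BJ)/def2-SVP in the gas phase. Its two ends are set apart by a -25.0 kcal/mol reaction energy between the reactant and the product, each at its lowest located minimum, in electronic energy at PBE0-D3(BJ)/def2-SVP//B3LYP-D3(BJ)/def2-SVP in the gas phase. In electronic energy in the gas phase, the change from B3LYP-D3(BJ)/def2-SVP to PBE0-D3(BJ)/def2-SVP//B3LYP-D3(BJ)/def2-SVP raises the barrier, counted from the reactant at its lowest located minimum, by 3.2 kcal/mol.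

Two levels remain, M06-2X/def2-TZVP and ωB97M-V/def2-TZVP, and both use another basis set. The former yields a barrier that comes to 22.7 kcal/mol above the reactant at its lowest located minimum, in electronic energy at M06-2X/def2-TZVP//B3LYP-D3(BJ)/def2-SVP in the gas phase. With it goes a -17.2 kcal/mol reaction energy between the reactant and the product, each at its lowest located minimum, in electronic energy at M06-2X/def2-TZVP//B3LYP-D3(BJ)/def2-SVP in the gas phase. In electronic energy in the gas phase, the change from B3LYP-D3(BJ)/def2-SVP to M06-2X/def2-TZVP//B3LYP-D3(BJ)/def2-SVP raises the barrier, counted from the reactant at its lowest located minimum, by 9.5 kcal/mol.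

The latter yields a barrier that comes to 23.9 kcal/mol above the reactant at its lowest located minimum, in electronic energy at ωB97M-V/def2-TZVP//B3LYP-D3(BJ)/def2-SVP in the gas phase. With it goes a -16.6 kcal/mol reaction energy between the reactant and the product, each at its lowest located minimum, in electronic energy at ωB97M-V/def2-TZVP//B3LYP-D3(BJ)/def2-SVP in the gas phase. In electronic energy in the gas phase, the change from B3LYP-D3(BJ)/def2-SVP to ωB97M-V/def2-TZVP//B3LYP-D3(BJ)/def2-SVP raises the barrier, counted from the reactant at its lowest located minimum, by 10.7 kcal/mol.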